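The step is drawn here. `[RhH2+:3]<-1<-2(<-[CH:5](C/N=C3\S/C(=C\c4ccc(OC)cc4)C(N3C)=O)=[CH2:4]2)(<-[P:2](C)(CCC[P:6]1(C)C)C)<-[OH]C>>[RhH+:3]<-1(<-[P:2](C)(CCC[P:6]1(C)C)C)(<-[OH]C)[C@H:5](C/N=C1/N(C(/C(=C/c2ccc(cc2)OC)S1)=O)C)[CH3:4]` Start at the far end, where a methoxy group sits on a benzene ring. Opposite it, a carbon doubly bonded to a ring carbon joins the benzene ring to a five-membered ring of sulfur, nitrogen and three carbons. The ring nitrogen carries a methyl group, one ring carbon carries a carbonyl oxygen, and the carbon between sulfur and nitrogen is doubly bonded to an outer nitrogen. Energies and geometries were produced by OrbMol v2, which is a neural network potential. From the outer nitrogen a methylene group leads to C5, and C5 is doubly bonded to the terminal carbon C4, the pair that faces the metal. Arrows mark atoms through which ligands lend electrons to the metal, and neighbouring carbons with arrows are held side-on as one unit. At the start Rh3 carries bis(dimethylphosphino)propane and methanol. The diphosphine closes a six-membered ring through P2, P6, three carbons and the metal, methanol sits on the metal through its oxygen, and H3 shares the metal with a second hydrogen. The drawing shows an insertion of an alkene into one rhodium-hydrogen bond of a cationic dihydride. C4-H3 forms while Rh3-H3 and Rh3-C4 turn into an agostic contact. At the end, C5 is a stereocentre on the metal, bonded to C4, the methylene group and one hydrogen, and C4 is a methyl group that includes H3.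

How does the alkene lie at the outset? The alkene starts lined up with the bond from Rh3 to H3, so no turn is in the barrier. What holds H3 once it has reached C4? Though it is not drawn, at the end H3 and C4 are still held by Rh3, an agostic contact. What balances the charge on the metal? The complex is a singly charged cation, treated without a counterion.

Follow the travelling hydrogen first. Rh3-H3 goes from 1.58 Å through 1.62 Å at the top to 1.85 Å. The angle Rh3-H3-C4 goes from 72° through about 90° at the top to 98°. At the finish C4-H3 comes to 1.19 Å. No length is given for C4-H3 at the saddle point, where the method is less certain. The carbons of the alkene come next. Rh3-C4 comes to 2.25 Å at the top, against 2.29 Å at the outset and 2.33 Å at the finish. At the top Rh3-C5 is 2.17 Å, at the finish 2.08 Å. C5-C4 is 1.37 Å at the outset, 1.42 Å at the top and 1.49 Å at the finish. The two phosphorus atoms of the diphosphine respond in opposite senses. Rh3-P2 is 2.37 Å at the outset, 2.32 Å at the top and 2.23 Å at the finish, and Rh3-P6 is 2.26 Å at the outset, 2.31 Å at the top and 2.36 Å at the finish.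

OrbMol v2 aims to copy ωB97M-V/def2-TZVPD, and a small network taught at this level on like steps corrected the electronic energies. Zero-point energy is not part of the electronic energies, and a hydrogen moves in this step. Gas-phase electronic energy is meant, measured from the first minimum. The path crosses a saddle point 3.7 kcal/mol above the start. One initial conformer lies behind the barrier. Counted from the start, the final form is 2.1 kcal/mol lower. From that end point the path back faces a return barrier of 5.8 kcal/mol. Forms with the ligands rearranged were not computed. The other steps of the cycle were not computed.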